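In `C/[CH:2]=[CH:3]/[CH:9]=[CH:5]/Cl.CN(C)C(=O)C[CH:4]=[O:8]>>CN(C)C(=O)C[C@@H:4]1[C@@H:5](Cl)[CH:9]=[CH:3][C@@H:2](C)[O:8]1`, the first partner is a diene: C2 carries a methyl group, C5 carries a chlorine atom, and C3 and C9 are the two inner carbons, each with a single hydrogen. The second partner is an aldehyde: C4 is the carbonyl carbon, O8 is its oxygen, and a methylene group links C4 to the carbonyl carbon of a dimethylamide group. As drawn, from left to right, this step is a hetero-Diels-Alder reaction of a diene with a heterodienophile. Read from the two sides of the equation, C5-C4 and C2-O8 are the two bonds that form. In the same step, C9-C3 rises to a double bond, C5-C9 and C3-C2 each drop to a single bond, and C4-O8 drops to a single bond. The product is a six-membered ring of O8, C2, C3, C9, C5 and C4, with C9-C3 as its one double bond. The chlorine atom on C5 stands beside C4, which bears the amide side chain, and the methyl group stands on C2, beside the ring oxygen. At the transition state the reacting atoms form a ring of six atoms, and its shape is exo.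

How high is the climb to that saddle point? From which starting point is it counted, and what difference does that choice make? How far does the number move when the level of theory changes on the same geometries? Where does the step end in energy?

Every energy below stands in the setting, unless another is named: electronic energy, ωB97M-V/def2-TZVP//B3LYP-D3(BJ)/def2-SVP, the gas phase, with a barrier measured from the separated molecules. Counted that way, the saddle point carries a 19.0 kcal/mol barrier above the separated molecules, in electronic energy at ωB97M-V/def2-TZVP//B3LYP-D3(BJ)/def2-SVP in the gas phase. The two partners also form a complex, and this minimum is a second starting point. From there the calculation finds a 23.2 kcal/mol barrier above the complex of the two partners, in electronic energy at ωB97M-V/def2-TZVP//B3LYP-D3(BJ)/def2-SVP in the gas phase. Turning to the level of the optimisation, counted from the complex of the two partners the barrier in electronic energy at B3LYP-D3(BJ)/def2-SVP in the gas phase is 7.8 kcal/mol higher than counted from the separated molecules. The depth of the complex is no sharp number here: in a double-zeta basis close partners borrow each other's basis functions, and that lowers both the complex and the transition state by a few kcal/mol against the separated molecules.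

What do other levels make of the same structures? Side by side, on the geometries optimised at B3LYP-D3(BJ)/def2-SVP, the saddle point's and those of the minima on both sides, the barrier in electronic energy above the separated molecules in the gas phase comes to 12.4 kcal/mol at B3LYP-D3(BJ)/def2-SVP, 18.6 kcal/mol at B3LYP-D3(BJ)/def2-TZVP, 15.6 kcal/mol at M06-2X/6-31G(d), 11.0 kcal/mol at PBE0-D3(BJ)/def2-SVP and 19.0 kcal/mol at ωB97M-V/def2-TZVP. Each of them can also be set beside the level of the geometries. For the first, set against B3LYP-D3(BJ)/def2-SVP, B3LYP-D3(BJ)/def2-TZVP//B3LYP-D3(BJ)/def2-SVP raises the barrier, counted from the separated molecules, by 6.2 kcal/mol; both barriers are in electronic energy in the gas phase. For the second, set against B3LYP-D3(BJ)/def2-SVP, M06-2X/6-31G(d)//B3LYP-D3(BJ)/def2-SVP raises the barrier, counted from the separated molecules, by 3.2 kcal/mol; both barriers are in electronic energy in the gas phase. For the third, set against B3LYP-D3(BJ)/def2-SVP, PBE0-D3(BJ)/def2-SVP//B3LYP-D3(BJ)/def2-SVP lowers the barrier, counted from the separated molecules, by 1.4 kcal/mol; both barriers are in electronic energy in the gas phase.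

What remains is the end of the path. The step has a -16.5 kcal/mol reaction energy between the minima at the two ends of the path, in electronic energy at B3LYP-D3(BJ)/def2-SVP in the gas phase. The step shows a -20.9 kcal/mol reaction energy between the minima at the two ends of the path, in electronic energy at ωB97M-V/def2-TZVP//B3LYP-D3(BJ)/def2-SVP in the gas phase.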